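Two bonds have to change places in `C[NH:7][C:6](=[O:3])[CH:5]=O`. C6-C5 breaks, and O3-C5 forms. The formyl group on C5 leaves the amide carbon C6 and lands on the oxygen O3 that C6 already carries, so the three reacting atoms C6, O3 and C5 make up a ring of three at the transition state. The drawn product is `C[NH:7][C-:6]=[O+:3][CH:5]=O`, with a formal negative charge on C6 and a formal positive charge on O3.

What would somebody expect who sees only these structures? The forecaster reasoned that nothing in the reactant pushes this migration along. The amide carbonyl was taken to be stabilized by conjugation with the lone pair on N7, and the two carbonyl groups by conjugation with each other, so that giving up the carbon-carbon bond and placing positive charge on O3 should be costly. Some help was expected from the methylamino group, whose lone pair might donate into the orbital emptying at C6, and from the electrophilic formyl carbon, which might accept density from an oxygen lone pair. Even so, the forecaster expected a product very high in energy, and from that a large barrier.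

Where on the path should the saddle point lie? From the high product energy the forecaster argued that the transition state should be late and look like the product. The carbon-carbon bond should then be stretched clearly beyond a normal single bond, and the new carbon-oxygen bond should be substantially formed, somewhat beyond a normal single-bond length yet clearly bonding within the small ring.

What geometry does the calculation give? At B3LYP-D3(BJ)/def2-SVP in the gas phase, the saddle point shows O3-C5 at 1.57 Å and C6-C5 at 1.77 Å at the transition state. For reference, the ends of the path have C6-C5 measuring 1.53 Å at the reactant end of the path and O3-C5 measuring 1.37 Å at the product end of the path. The mode that crosses the saddle has a single imaginary frequency of 383i cm-1, and the path runs in one stage.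

How do the bond orders look there? This level of theory gives a Wiberg bond order (IAO basis) of 0.61 for O3-C5 at the transition state and a Wiberg bond order (IAO basis) of 0.52 for C6-C5. The neighbouring bonds show a Wiberg bond order (IAO basis) of 1.33 for C6-O3 and a Wiberg bond order (IAO basis) of 1.45 for N7-C6. Averaged, the model finds a mean progress of 51% over the two forming and breaking bonds (by Wiberg bond order).

What does the climb cost? At this level the step has a barrier of 56.2 kcal/mol in electronic energy above the minimum at the reactant end of the path, and the product end comes with a reaction energy of 36.6 kcal/mol in electronic energy.

Now the guesses, one at a time. On the energy: the forecast of 62.0 kcal/mol for the barrier in electronic energy came out 5.8 kcal/mol too high.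

On the place of the saddle point along the path: the blind forecast that the transition state would be late does not hold: this is a central transition state.

On the forming bond: the blind forecast of 1.75 Å for O3-C5 at the transition state came out 0.18 Å too long.

On the breaking bond: the forecast of 1.95 Å for C6-C5 came out 0.18 Å too long.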